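`C[Si](C)(C)[C@H:5]([CH:1]=[CH2:3])[O:7][C:8]#[N:2]`

Two bonds carry this step. N2-C3 forms, and O7-C5 breaks. I start from `C[Si](C)(C)[C@H:5]([CH:1]=[CH2:3])[O:7][C:8]#[N:2]`. C5 bears the silyl group, the vinyl group and the oxygen O7. O7 is joined to C8, and C8 is joined to N2. I trace the chain: C3, C1, C5, O7, C8, N2. N2 sits at one end, C3 at the other.

Now the bonds in between. C1-C3 drops to a single bond. C5-C1 rises to a double bond. N2-C8 drops to a double bond. C8-O7 rises to a double bond. That leaves me with `C[Si](C)(C)/[CH:5]=[CH:1]\[CH2:3][N:2]=[C:8]=[O:7]`. At the saddle point the reacting atoms form a ring of six atoms.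

How high is the climb to that saddle point? What does the step give back at the other side? And what does each level say about the same geometries? I fix the convention now: unless something else is named, an energy here is an electronic energy at B3LYP-D3(BJ)/def2-SVP in the gas phase, and a barrier is counted from the reactant at its lowest located minimum.

I take the geometry's own level to begin. The climb comes out as a barrier of 12.3 kcal/mol in electronic energy above the reactant at its lowest located minimum at B3LYP-D3(BJ)/def2-SVP in the gas phase. Across the step I find a -31.2 kcal/mol reaction energy in electronic energy between the separate, relaxed molecules of the two sides at B3LYP-D3(BJ)/def2-SVP in the gas phase.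

Next I take away the dispersion term. That leaves a barrier of 15.7 kcal/mol in electronic energy above the reactant at its lowest located minimum at B3LYP/def2-SVP//B3LYP-D3(BJ)/def2-SVP in the gas phase. Put as a shift, at B3LYP-D3(BJ)/def2-SVP, in electronic energy, the D3(BJ) dispersion term lowers the barrier, counted from the reactant at its lowest located minimum, by 3.4 kcal/mol.

Now the levels with the other basis set, one by one. I begin with a barrier of 14.5 kcal/mol in electronic energy above the reactant at its lowest located minimum at PBE0-D3(BJ)/def2-TZVP//B3LYP-D3(BJ)/def2-SVP in the gas phase. As a shift, set against B3LYP-D3(BJ)/def2-SVP, PBE0-D3(BJ)/def2-TZVP//B3LYP-D3(BJ)/def2-SVP raises the barrier, counted from the reactant at its lowest located minimum, by 2.1 kcal/mol, both in electronic energy in the gas phase. The reaction energy beside it is a -31.0 kcal/mol reaction energy in electronic energy between the separate, relaxed molecules of the two sides at PBE0-D3(BJ)/def2-TZVP//B3LYP-D3(BJ)/def2-SVP in the gas phase.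

On to the next name, which yields a barrier of 19.9 kcal/mol in electronic energy above the reactant at its lowest located minimum at M06-2X/def2-TZVP//B3LYP-D3(BJ)/def2-SVP in the gas phase. Here, set against B3LYP-D3(BJ)/def2-SVP, M06-2X/def2-TZVP//B3LYP-D3(BJ)/def2-SVP raises the barrier, counted from the reactant at its lowest located minimum, by 7.5 kcal/mol, both in electronic energy in the gas phase. For the whole step I note a -26.0 kcal/mol reaction energy in electronic energy between the separate, relaxed molecules of the two sides at M06-2X/def2-TZVP//B3LYP-D3(BJ)/def2-SVP in the gas phase.

Two levels remain. For one of them, set against B3LYP-D3(BJ)/def2-SVP, ωB97X-D/def2-TZVP//B3LYP-D3(BJ)/def2-SVP raises the barrier, counted from the reactant at its lowest located minimum, by 5.2 kcal/mol, both in electronic energy in the gas phase. For the other, set against B3LYP-D3(BJ)/def2-SVP, ωB97M-V/def2-TZVP//B3LYP-D3(BJ)/def2-SVP raises the barrier, counted from the reactant at its lowest located minimum, by 5.0 kcal/mol, both in electronic energy in the gas phase.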